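Three bonds concern you in this step, `CC(=O)C[CH2:1][C:6](=[O:4])[N-:3][N+:2](C)(C)C>>CC(=O)C[CH2:1][N:3]=[C:6]=[O:4].C[N:2](C)C`: C1-N3 forms, C1-C6 breaks and N3-N2 breaks. The step drawn here, read from left to right, is a Curtius-type rearrangement of an N-acyl aminimide, the carbon group passing from the acyl carbon to nitrogen as the tertiary amine leaves. One convention for what comes: bond orders are Wiberg bond orders in the IAO basis.

Read the left side with me. C1 is a methylene carbon, joined on one side to a short chain with a ketone group and on the other to the acyl carbon C6. C6 holds O4 by a double bond and N3 by a single bond. N3 bears a formal negative charge, and next to it stands N2, with a formal positive charge and three methyl groups. Now the right side. C1 is bonded to N3, C6 is bonded to N3 and to O4 by double bonds, and N2 has left as a neutral amine with its three methyl groups. C6-N3 rises to a double bond. So C1 has to move from C6 to N3, and N3 has to give up N2.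

What stays open is where on the way the transition state comes and in which order the bonds move, and you will ask both as you walk the path. Here the level is B3LYP-D3(BJ)/def2-SVP in the gas phase, energies are told in electronic energy and a barrier is measured from the minimum at the reactant end of the path, save where something else is named.

Look at C1, N3 and N2 on the computed path: 24% into the stretch of the path in which the bonds change, the electronic energy at B3LYP-D3(BJ)/def2-SVP in the gas phase stands at 24.2 kcal/mol above the minimum at the reactant end of the path; C1-N3 is 2.20 Å long (bond order 0.10), C1-C6 is 1.60 Å long (0.82), N3-N2 is 1.96 Å long (0.59).

Where does the transition state for C1-N3, C1-C6 and N3-N2 lie? The transition state lies at 47% of the stretch of the path in which the bonds change. How far, in bond order, have these three bonds come there? The three forming and breaking bonds have made 53% of their change in bond order at the transition state, on average: by that measure (under 40% early, over 60% late) it is central; where it lies on the way, in per cent of the stretch, is another measure. What does it cost to bring C1, N3 and N2 to that saddle point? The calculation gives a barrier of 34.0 kcal/mol at B3LYP-D3(BJ)/def2-SVP in the gas phase, in electronic energy, above the minimum at the reactant end of the path. Beside it stands a barrier of 37.7 kcal/mol at ωB97M-V/def2-TZVP//B3LYP-D3(BJ)/def2-SVP in the gas phase, in electronic energy, above the minimum at the reactant end of the path.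

Do N3-N2 and the two bonds at C1 change together, or one after the other? Along the path C1-N3 lags behind N3-N2, and along the path C1-C6 lags behind N3-N2. By what point has each of the three bonds made half of its change? N3-N2 has made half of its change by 32% of the stretch of the path in which the bonds change, C1-C6 has made half of its change by 48% of that stretch, and C1-N3 has made half of its change by 58% of that stretch.

Now look at C1, N3 and N2 once again: 74% into the stretch of the path in which the bonds change, the electronic energy at B3LYP-D3(BJ)/def2-SVP in the gas phase stands at 16.9 kcal/mol above the minimum at the reactant end of the path; C1-N3 is 1.75 Å long (bond order 0.70), C1-C6 is 1.98 Å long (0.17), N3-N2 is 2.54 Å long (0.02). The path goes on beyond the point at 74% of that stretch: the energy there is still 43.7 kcal/mol above the minimum at the product end of the path. The step comes out with a -26.8 kcal/mol reaction energy at B3LYP-D3(BJ)/def2-SVP in the gas phase, in electronic energy, between the minima at the two ends of the path.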